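`C[C@H:2]1[CH:7]=[CH:9][CH2:4][N:5]=[N:1]1>>C/[CH:2]=[CH:7]/[CH:9]=[CH2:4].[N:5]#[N:1]`

`c1cc([C@H:2]2[CH:7]=[CH:9][CH2:4][N:5]=[N:1]2)co1>>c1cc(/[CH:2]=[CH:7]/[CH:9]=[CH2:4])co1.[N:1]#[N:5]`

Read from left to right, both reactions drawn here are of one class: each is a retro-Diels-Alder loss of dinitrogen from a 3,6-dihydropyridazine to a diene.

Take the methyl group off C2 of the methyl member, put a 3-furyl ring in its place, and you have the 3-furyl member. That ring is a furan joined through a carbon that has one ring carbon between it and the oxygen. Both starting materials are six-membered rings, running C2, C7, C9, C4, N5, N1 and back to C2. Each ring holds a nitrogen-nitrogen double bond, N5-N1, and a carbon-carbon double bond, C7-C9. C4 is a plain methylene, and C2 carries one hydrogen and the group. In both members two bonds break: C2-N1 and C4-N5. No new bond joins atoms that were apart. The bonds already in the ring change instead: C2-C7 rises to a double bond, C9-C4 rises to a double bond, C7-C9 drops to a single bond and N5-N1 rises to a triple bond. The group sits directly on C2, an atom that loses a bond. The products are dinitrogen and an open-chain diene, with a methylene end at C4 and the group at C2. The C2-C7 double bond is drawn trans. The methyl member gives a pentadiene, and the 3-furyl member gives a butadiene with the furan ring on one end.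

One set of geometries, from B3LYP-D3(BJ)/def2-SVP, serves both levels; either member's barrier starts from the reactant at its lowest located minimum; the kind of energy and the medium stay the same throughout: electronic energy, in the gas phase; a gap is called only where it is larger than 1.0 kcal/mol.

The barriers at M06-2X/def2-TZVP are 10.7 kcal/mol for the methyl member and 8.2 kcal/mol for the 3-furyl member: the two lie 2.5 kcal/mol apart, and the 3-furyl member has the lower barrier.

At ωB97M-V/def2-TZVP, the methyl member has a barrier of 11.8 kcal/mol and the 3-furyl member one of 9.3 kcal/mol: the 3-furyl member has the lower barrier, by 2.5 kcal/mol.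

Set against M06-2X/def2-TZVP, ωB97M-V/def2-TZVP moves the methyl member's barrier by +1.1 kcal/mol and the 3-furyl member's by +1.1 kcal/mol: taken as the 3-furyl member's barrier less the methyl member's, the gap is -2.5 kcal/mol before the change and after, the same to the tenth.

Among 315 counted pairs that 253 reactions of the class form, the same change of level moves a barrier by 1.1 kcal/mol in the median and a pair's gap by 0.2 kcal/mol, sizes without sign; eight of ten gaps move by 0.3 kcal/mol or less; counted over the 146 pairs whose gap is called at M06-2X/def2-TZVP: the same order at ωB97M-V/def2-TZVP in 133, the other order in none, too close to call in 13; the count takes in this pair too.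

When a further pair of the class is taken up, the estimate of the gap at ωB97M-V/def2-TZVP is the gap at M06-2X/def2-TZVP, to within 0.3 kcal/mol in eight cases of ten; a single barrier is another matter: its median move, 1.1 kcal/mol, is at least twice the gap's, 0.2 kcal/mol; these numbers leave aside how near either level comes to the truth.

Worked on this pair: a move of 0.0 kcal/mol, within the allowance of 0.3 kcal/mol; the order of the two holds, with the 3-furyl member the lower at M06-2X/def2-TZVP as at ωB97M-V/def2-TZVP.

How often such an estimate holds was counted on some computed cases of the class; for further cases it may hold less often.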